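The question is how high the barrier of `CC/[CH:6]=[N+:9](/C)[CH2-:4].CO[C:7]#[CH:8]>>CC[C@H:6]1[N:9](C)[CH2:4][CH:8]=[C:7]1OC` stands, and which kind of energy that height refers to.

In the left-hand molecule, C6 carries an ethyl group and one hydrogen, and it is double-bonded to N9. N9 carries a methyl group and the formal positive charge, while C4 is a bare methylene end with the formal negative charge. In the alkyne, C7 carries the methoxy group and C8 carries one hydrogen. C6-C7 forms and C4-C8 forms. C6-N9 drops to a single bond and C7-C8 drops to a double bond. A ring of five atoms closes.

The step drawn here, read from left to right, is a 1,3-dipolar cycloaddition of an azomethine ylide to an alkyne.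

The forecaster reasoned that an ylide with only alkyl groups would be an exceptionally reactive dipole. It reasoned that the methoxy group would push electron density into the triple bond, so the frontier-orbital pairing should be less favourable than with an electron-poor alkyne. The forecaster judged that joining C4 to C8 and C6 to C7 would be a poorer electronic match and would add to the barrier. Distorting the linear alkyne unit should cost further energy. The forecaster reasoned that exchanging a high-energy ylide and an alkyne pi bond for two carbon-carbon sigma bonds should make the step strongly downhill.

Energies are given in electronic energy at ωB97M-V/def2-TZVP//B3LYP-D3(BJ)/def2-SVP in the gas phase, unless something else is named, and a barrier is counted from the separated molecules.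

The calculation gives a barrier of 1.2 kcal/mol in electronic energy above the separated molecules at ωB97M-V/def2-TZVP//B3LYP-D3(BJ)/def2-SVP in the gas phase. The blind forecast of 11.0 kcal/mol for the barrier in electronic energy above the separated molecules at ωB97M-V/def2-TZVP//B3LYP-D3(BJ)/def2-SVP in the gas phase was 9.8 kcal/mol too high. The same saddle point also carries a barrier of 3.9 kcal/mol in electronic energy above the complex of the two partners at ωB97M-V/def2-TZVP//B3LYP-D3(BJ)/def2-SVP in the gas phase.

Now the kinds of energy, with the separated molecules as the zero again. Zero-point energy brings a barrier of 2.7 kcal/mol in electronic energy with zero-point energy above the separated molecules at ωB97M-V/def2-TZVP//B3LYP-D3(BJ)/def2-SVP in the gas phase. Enthalpy brings a barrier of 2.1 kcal/mol in enthalpy above the separated molecules at ωB97M-V/def2-TZVP//B3LYP-D3(BJ)/def2-SVP in the gas phase.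

Next comes the height that enters a rate constant: the difference between the saddle point and the starting molecules at a given temperature and standard state.

The harmonic treatment gives a barrier of 15.2 kcal/mol in free energy (harmonic, 1 atm) above the separated molecules at ωB97M-V/def2-TZVP//B3LYP-D3(BJ)/def2-SVP in the gas phase. Going from electronic energy to free energy (harmonic, 1 atm) at B3LYP-D3(BJ)/def2-SVP in the gas phase raises the barrier, counted from the separated molecules, by 14.0 kcal/mol. The treatment of low modes after Grimme gives a barrier of 15.6 kcal/mol in free energy (low modes after Grimme, 1 atm) above the separated molecules at ωB97M-V/def2-TZVP//B3LYP-D3(BJ)/def2-SVP in the gas phase. On the molar standard state, the harmonic treatment gives a barrier of 13.3 kcal/mol in free energy (harmonic, 1 M) above the separated molecules at ωB97M-V/def2-TZVP//B3LYP-D3(BJ)/def2-SVP in the gas phase. The low modes after Grimme on that standard state give a barrier of 13.7 kcal/mol in free energy (low modes after Grimme, 1 M) above the separated molecules at ωB97M-V/def2-TZVP//B3LYP-D3(BJ)/def2-SVP in the gas phase.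

The step closes with a -93.5 kcal/mol reaction energy in electronic energy between the minima at the two ends of the path at ωB97M-V/def2-TZVP//B3LYP-D3(BJ)/def2-SVP in the gas phase. It also has a -90.5 kcal/mol reaction energy in electronic energy between the minima at the two ends of the path at B3LYP-D3(BJ)/def2-SVP in the gas phase. The separate molecules show a -97.5 kcal/mol reaction energy in electronic energy between the separate, relaxed molecules of the two sides at ωB97M-V/def2-TZVP//B3LYP-D3(BJ)/def2-SVP in the gas phase. The blind forecast of -66.0 kcal/mol for the reaction energy in electronic energy between the separate, relaxed molecules of the two sides at ωB97M-V/def2-TZVP//B3LYP-D3(BJ)/def2-SVP in the gas phase was 31.5 kcal/mol too high.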